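Student: For `COC(=O)[C@@:3]12C[C@H](C(=O)C(F)(F)F)[C@@H:1]([CH:5]=[CH:4]1)[O:9][C:8]2=O>>COC(=O)[C:3]1=[CH:4][CH:5]=[CH:1][C@@H](C(=O)C(F)(F)F)C1.O=[C:8]=[O:9]`, which bonds change, where does the transition state stand, and how high is the barrier?

Tutor: Seeing the structures, the forecaster thought that the lactone bridge would be expelled as carbon dioxide. Let us read the drawing with that thought in mind. C3 carries the methyl ester and is bonded to C8, the carbonyl carbon of the lactone. C8 is bonded to O9, and O9 is bonded to C1. So C8 and O9 form a bridge between C3 and C1, and C4 and C5 form the alkene on the other side of the bicyclic frame. The trifluoroacetyl group stands on a ring carbon next to C1, and a methylene group links that carbon to C3. On the right of the arrow the bridge is gone: carbon dioxide has left, and a ring with two double bonds in a row remains, with the ester still on C3. Two bonds break, C3-C8 and C1-O9. C3-C4 and C5-C1 rise to double bonds, C4-C5 drops to a single bond, and O9-C8 rises to a double bond in the carbon dioxide.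

The step drawn here, read from left to right, is a retro-Diels-Alder loss of carbon dioxide from the bicyclic adduct of a 2-pyrone and an alkene.

The forecaster reasoned that the ester on C3 could conjugate with the emerging diene at the transition state, which would lower the barrier somewhat. It argued that the electron-withdrawing groups should lower the cost of breaking the bond to C3. It thought that the release of carbon dioxide would give a favourable entropy contribution. From these points the forecaster inferred an estimate for the free energy barrier. Turning to the two breaking bonds, the forecaster expected the ester to stabilise partial negative or radical character at C3 as C3-C8 stretched. It reasoned that C1-O9 would be the weaker and more polarised bond and would break further along. The forecaster expected C1-O9 to be stretched more than C3-C8 at the transition state, and it guessed a length for each. The forecaster judged that the geometry would lie midway between reactant and product.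

Now to the calculation, and to the two breaking bonds one at a time. The structure found as the saddle point has a single imaginary frequency of 562i cm-1. C3-C8 makes up 66% of the stretching of the two breaking bonds in the imaginary mode, and C1-O9 makes up 34% of the stretching of the two breaking bonds in the imaginary mode.

Take the carbon-carbon bond of the bridge. The optimised reactant has C3-C8 measuring 1.54 Å at the reactant end of the path, and the saddle point has C3-C8 measuring 1.84 Å at the transition state. The forecast of 2.10 Å for C3-C8 was 0.26 Å too long. On the carbon-oxygen side, the reactant has C1-O9 measuring 1.45 Å at the reactant end of the path, and the saddle point has C1-O9 measuring 2.11 Å at the transition state. The forecast of 2.25 Å for C1-O9 was 0.14 Å too long, which counts as a hit.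

Lengths alone leave open how far each bond has come, and bond orders help with that question. By bond order is meant the Wiberg bond order in the IAO basis, by charge the IAO charge, at B3LYP-D3(BJ)/def2-SVP. The saddle point has a bond order of 0.54 for C3-C8 at the transition state and a bond order of 0.30 for C1-O9. Set against the two ends of the path, C3-C8 has made 40% of its change in bond order, and C1-O9 has made 67% of its change in bond order. On average the two breaking bonds stand at 54% of their change in bond order. The blind forecast that the transition state would be central holds: the transition state is central. Within the pair, C1-O9 is further along than C3-C8 at the transition state, and along the path the bonds change in one stage. The ring bonds show a bond order of 1.23 for C3-C4 at the transition state, a bond order of 1.40 for C5-C1 and a bond order of 1.47 for C4-C5. The departing bridge has a bond order of 1.49 for O9-C8.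

That leaves the energy. Energies are given in free energy (low modes after Grimme, 1 atm) at ωB97M-V/def2-TZVP//B3LYP-D3(BJ)/def2-SVP in the gas phase, unless something else is named, and a barrier is counted from the minimum at the reactant end of the path. Over the whole step the calculation gives a reaction energy in free energy (low modes after Grimme, 1 atm) between the minima at the two ends of the path at ωB97M-V/def2-TZVP//B3LYP-D3(BJ)/def2-SVP in the gas phase that comes to -16.8 kcal/mol.

A word on the surroundings of the molecule comes next. Going from the gas phase to a conductor-like polarizable continuum model of acetonitrile at B3LYP-D3(BJ)/def2-SVP, in electronic energy, lowers the barrier, counted from the reactant at its lowest located minimum, by 1.6 kcal/mol. Going from the gas phase to a conductor-like polarizable continuum model of toluene at B3LYP-D3(BJ)/def2-SVP, in electronic energy, moves the barrier, counted from the reactant at its lowest located minimum, by 0.7 kcal/mol, which counts as about the same.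

Last comes the height of the climb itself. On the geometries optimised at B3LYP-D3(BJ)/def2-SVP, the saddle point's and those of the minima on both sides, the barrier in free energy (low modes after Grimme, 1 atm) above the minimum at the reactant end of the path in the gas phase comes to 26.8 kcal/mol at B3LYP-D3(BJ)/def2-SVP, 27.3 kcal/mol at B3LYP/6-31G(d), 26.4 kcal/mol at B3LYP-D3(BJ)/6-31G(d), 31.2 kcal/mol at PBE0-D3(BJ)/def2-TZVP and 34.0 kcal/mol at ωB97M-V/def2-TZVP. The blind forecast of 28.0 kcal/mol for the barrier in free energy (low modes after Grimme, 1 atm) above the minimum at the reactant end of the path at ωB97M-V/def2-TZVP//B3LYP-D3(BJ)/def2-SVP in the gas phase was 6.0 kcal/mol too low.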